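How high is the barrier of this step, when one saddle point seems to carry so many different numbers?

Begin with the drawing: `C[CH:7]=[N+:9]=[N-:3].C/[CH:4]=[CH:5]\C=O>>C[C@H:7]1[N:9]=[N:3][C@H:5](C=O)[C@@H:4]1C`. C7 carries a methyl group and is bound to N9, and N9 is bound to N3. On the other partner C4 carries a methyl group, and its neighbour C5 carries the aldehyde group. Two bonds form, C7-C4 and N3-C5, and a ring of five atoms closes. C7-N9 drops to a single bond, and C4-C5 drops to a single bond.

As drawn, from left to right, this step is a 1,3-dipolar cycloaddition of a diazo compound to an alkene.

Before any number, think about what the structures promise. The forecaster pictured the diazo compound as a strongly electron-rich dipole and the aldehyde partner as a good match for it. The forecaster reasoned that the frontier-orbital gap should be small and that this should keep the barrier down. It reasoned that the methyl groups on C7 and C4 would add some resistance at the forming bond. The forecaster thought of the step as a trade of two pi bonds for two sigma bonds in a ring. It expected a strongly exothermic step from a diazo compound high in energy. It reasoned that the lost conjugation of the aldehyde partner would trim that gain.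

Now we need one convention to start from: unless something else is named, an energy here is an electronic energy at ωB97M-V/def2-TZVP on geometries from B3LYP-D3(BJ)/def2-SVP in the gas phase and a barrier is counted from the separated molecules. On that footing the calculation finds an 8.1 kcal/mol barrier above the separated molecules, in electronic energy at ωB97M-V/def2-TZVP//B3LYP-D3(BJ)/def2-SVP in the gas phase. The blind forecast of 14.0 kcal/mol for the barrier in electronic energy above the separated molecules at ωB97M-V/def2-TZVP//B3LYP-D3(BJ)/def2-SVP in the gas phase lies 5.9 kcal/mol over the calculated value.

Keep the saddle point and change only the bookkeeping, one kind of energy at a time. Zero-point energy comes in next: the barrier, counted from the separated molecules, rises by 2.0 kcal/mol when electronic energy with zero-point energy takes the place of electronic energy at B3LYP-D3(BJ)/def2-SVP in the gas phase. The enthalpy of activation is the enthalpy of the saddle point minus the enthalpy of the starting molecules, so it carries the vibrational energy on top of the electronic energy. The enthalpy count comes to a 9.1 kcal/mol barrier above the separated molecules, in enthalpy at ωB97M-V/def2-TZVP//B3LYP-D3(BJ)/def2-SVP in the gas phase. Free energy gives the climb as a 23.0 kcal/mol barrier above the separated molecules, in free energy (harmonic, 1 atm) at ωB97M-V/def2-TZVP//B3LYP-D3(BJ)/def2-SVP in the gas phase. The treatment of the low modes brings a 23.3 kcal/mol barrier above the separated molecules, in free energy (low modes after Grimme, 1 atm) at ωB97M-V/def2-TZVP//B3LYP-D3(BJ)/def2-SVP in the gas phase. The standard state comes last, with a 21.4 kcal/mol barrier above the separated molecules, in free energy (low modes after Grimme, 1 M) at ωB97M-V/def2-TZVP//B3LYP-D3(BJ)/def2-SVP in the gas phase.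

So far the zero has stayed with the separated molecules. The other zero is the complex that the two partners form. From there the calculation counts a 12.3 kcal/mol barrier above the complex of the two partners, in electronic energy at ωB97M-V/def2-TZVP//B3LYP-D3(BJ)/def2-SVP in the gas phase. The low-mode treatment, from that zero, gives a 15.4 kcal/mol barrier above the complex of the two partners, in free energy (low modes after Grimme, 1 atm) at ωB97M-V/def2-TZVP//B3LYP-D3(BJ)/def2-SVP in the gas phase. Counted from the complex of the two partners the barrier in electronic energy at B3LYP-D3(BJ)/def2-SVP in the gas phase is 5.7 kcal/mol higher than counted from the separated molecules. One caution: in a basis of this size each partner borrows the other's basis functions once the two are close, which lowers the complex and the transition state by a few kcal/mol against the separated molecules (basis-set superposition).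

That leaves the place where the step leads. The path has a -32.3 kcal/mol reaction energy between the minima at the two ends of the path, in electronic energy at ωB97M-V/def2-TZVP//B3LYP-D3(BJ)/def2-SVP in the gas phase. The geometry level has a -23.1 kcal/mol reaction energy between the minima at the two ends of the path, in electronic energy at B3LYP-D3(BJ)/def2-SVP in the gas phase. The separated species have a -37.9 kcal/mol reaction energy between the separate, relaxed molecules of the two sides, in electronic energy at ωB97M-V/def2-TZVP//B3LYP-D3(BJ)/def2-SVP in the gas phase. The blind forecast of -36.0 kcal/mol for the reaction energy in electronic energy between the separate, relaxed molecules of the two sides at ωB97M-V/def2-TZVP//B3LYP-D3(BJ)/def2-SVP in the gas phase lies 1.9 kcal/mol over the calculated value and counts as a hit.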